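What happens when a furan with two methyl groups meets a thioaldehyde with a cyclopropyl group, and how do the endo and exo paths compare?

Start with what the two paths have in common: the starting molecules and the bonds they make. The diene is `C[c:9]1o[c:7](C)[cH:6][cH:8]1`, a five-membered ring with its oxygen between C9 and C7. Each of these two carbons bears a methyl group, and C8 and C6 are the inner carbons of the ring. The dienophile is `C1CC1[CH:2]=[S:5]`, with the carbon-sulfur double bond C2-S5 and the cyclopropyl group on C2. Written as one reaction, the two meet like this: `C[c:9]1o[c:7](C)[cH:6][cH:8]1.C1CC1[CH:2]=[S:5]>>C[C@@:9]12O[C@@:7](C)([CH:6]=[CH:8]1)[S:5][C@H:2]2C1CC1`.

Read the drawing atom by atom. C9 and C7 are the two ends of the diene, and C2 and S5 are the two ends of the double bond of the dienophile. Two bonds form, C9-C2 and C7-S5, and the reacting atoms form a ring of six atoms at the transition state. C8-C6 rises to a double bond. C9-C8 drops to a single bond, and C6-C7 drops to a single bond. C2-S5 drops to a single bond as well. The ring oxygen stays on C9 and C7 as a bridge.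

All of this is common to both paths. They part only by name, endo or exo, with the cyclopropyl group as the reference. The endo path leads to `C[C@:9]12[CH:8]=[CH:6][C@:7](C)(O1)[S:5][C@H:2]2C1CC1` and the exo path to `C[C@:9]12[CH:8]=[CH:6][C@:7](C)(O1)[S:5][C@@H:2]2C1CC1`, two structures that differ in the handedness at C2.

Three questions are open. How long are the two forming bonds at each transition state? How high is each barrier? And in what do the two transition states differ?

One note on the measure used for the bonds: the bond orders are of Wiberg's kind, in the IAO basis, at B3LYP-D3(BJ)/def2-SVP. What does the endo transition state look like? Its optimised structure has lengths of 2.03 Å for C9-C2 and 2.50 Å for C7-S5 at the endo transition state, with a synchronicity of 0.83 at the endo transition state. On average the two forming bonds stand at 45% of their change in bond order at the endo transition state.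

Now the exo path, where the identical pair of bonds is forming. Its transition state has lengths of 2.07 Å for C9-C2 and 2.45 Å for C7-S5 at the exo transition state, alongside a synchronicity of 0.88 at the exo transition state. On average the two forming bonds stand at 46% of their change in bond order at the exo transition state. And where do these saddle points stand along their paths? The transition state is central in both paths.

Now the barriers. The level is ωB97M-V/def2-TZVP//B3LYP-D3(BJ)/def2-SVP in the gas phase, the energies are given in electronic energy and a barrier is counted from the separated molecules, unless something else is named. For the two transition states, from the exo path to the endo path the barrier in electronic energy above the separated molecules at ωB97M-V/def2-TZVP//B3LYP-D3(BJ)/def2-SVP in the gas phase goes down by 1.3 kcal/mol, from 10.4 kcal/mol to 9.1 kcal/mol. In the calculation, the endo path is favoured over the exo path, of the paths computed.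

In what do the two saddle points differ? Start with the new carbon-carbon bond: C9-C2 at the exo transition state, 2.07 Å, is longer than that bond at the endo transition state, 2.03 Å. The new carbon-sulfur bond is the next to look at: C7-S5 at the endo transition state, 2.50 Å, is longer than that bond at the exo transition state, 2.45 Å. As for the progress of the forming bonds, the mean share of their change in bond order that the two forming bonds have made at the exo transition state, 46%, and that at the endo transition state, 45%, are about the same. Turning to the products of the two paths, the reaction energy in electronic energy between the separate, relaxed molecules of the two sides at ωB97M-V/def2-TZVP//B3LYP-D3(BJ)/def2-SVP in the gas phase on the exo path, -13.4 kcal/mol, and that on the endo path, -13.9 kcal/mol, are about the same. Finally, for the method that gave the geometries, the barrier in electronic energy above the separated molecules at B3LYP-D3(BJ)/def2-SVP in the gas phase on the exo path, 7.5 kcal/mol, is higher than that on the endo path, 6.2 kcal/mol.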